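How can one saddle point have several barriers, and what do I do with them?

Start with the bonds that have to change in `COC[C:3](=[O:6])/[CH:1]=[C:7](/C)[O:9][SiH:2](C)C>>COC/[C:3]([O:6][SiH:2](C)C)=[CH:1]/[C:7](C)=[O:9]`. O6-Si2 forms and O9-Si2 breaks, which carries the silicon atom Si2, with its hydrogen and two methyl groups, from one oxygen to the other. C3-C1 rises to a double bond and C7-O9 rises to a double bond, while O6-C3 drops to a single bond and C1-C7 drops to a single bond. O9 and O6 are linked through C7, C1 and C3. C7 carries a methyl group and C3 a methoxymethyl group, and the two ends of the chain differ.

As drawn, from left to right, this step is a 1,5-shift of a silyl group between the two oxygens of a silyl enol ether of a 1,3-dicarbonyl compound.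

Now your question. A barrier is a difference between the saddle point and a chosen zero, and each number belongs to its own setting. What height does this shift have in one stated setting? What becomes of that height when the same geometries are given other methods? And what happens when a solvent model comes in?

Barriers are counted from the reactant at its lowest located minimum; unless something else is named they are given in electronic energy, in the gas phase, at ωB97M-V/def2-TZVP//B3LYP-D3(BJ)/def2-SVP. For the passage of the silyl group from O9 to O6, the calculation arrives at a barrier in electronic energy above the reactant at its lowest located minimum at ωB97M-V/def2-TZVP//B3LYP-D3(BJ)/def2-SVP in the gas phase that comes to 6.7 kcal/mol.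

Hold the geometries fixed and change only the method behind the energy. On the geometries optimised at B3LYP-D3(BJ)/def2-SVP, the saddle point's and those of the minima on both sides, the barrier in electronic energy above the reactant at its lowest located minimum in the gas phase comes to 7.2 kcal/mol at B3LYP-D3(BJ)/def2-SVP, 7.9 kcal/mol at B3LYP-D3(BJ)/def2-TZVP, 9.1 kcal/mol at M06-2X/6-311+G(d,p), 7.9 kcal/mol at ωB97X-D/def2-TZVP and 6.7 kcal/mol at ωB97M-V/def2-TZVP. Each of these can be set against the method of the geometries themselves, and three such comparisons come next. In the first, going from B3LYP-D3(BJ)/def2-SVP to B3LYP-D3(BJ)/def2-TZVP//B3LYP-D3(BJ)/def2-SVP, in electronic energy in the gas phase, moves the barrier, counted from the reactant at its lowest located minimum, by 0.7 kcal/mol, which counts as about the same. In the second, going from B3LYP-D3(BJ)/def2-SVP to M06-2X/6-311+G(d,p)//B3LYP-D3(BJ)/def2-SVP, in electronic energy in the gas phase, raises the barrier, counted from the reactant at its lowest located minimum, by 1.9 kcal/mol. In the third, going from B3LYP-D3(BJ)/def2-SVP to ωB97X-D/def2-TZVP//B3LYP-D3(BJ)/def2-SVP, in electronic energy in the gas phase, moves the barrier, counted from the reactant at its lowest located minimum, by 0.7 kcal/mol, which counts as about the same.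

Last comes the medium, and four continuum settings remain. With the first, going from the gas phase to a conductor-like polarizable continuum model of acetonitrile at B3LYP-D3(BJ)/def2-SVP, in electronic energy, moves the barrier, counted from the reactant at its lowest located minimum, by 1.0 kcal/mol, which counts as about the same. With the second, going from the gas phase to the SMD (solvation model based on density) continuum model of acetonitrile at B3LYP-D3(BJ)/def2-SVP, in electronic energy, lowers the barrier, counted from the reactant at its lowest located minimum, by 1.3 kcal/mol. With the third, going from the gas phase to a conductor-like polarizable continuum model of toluene at B3LYP-D3(BJ)/def2-SVP, in electronic energy, moves the barrier, counted from the reactant at its lowest located minimum, by 0.5 kcal/mol, which counts as about the same. With the fourth, going from the gas phase to the SMD (solvation model based on density) continuum model of toluene at B3LYP-D3(BJ)/def2-SVP, in electronic energy, moves the barrier, counted from the reactant at its lowest located minimum, by 0.6 kcal/mol, which counts as about the same.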